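The groups on the ring atoms can be read straight from the reaction as drawn, `C[C@H:4]1[O:2][CH:5]=[C:8]1F>>C/[CH:4]=[C:8](\F)[CH:5]=[O:2]`. C4 carries a methyl group and one hydrogen and is the stereocentre of the reactant. C8 carries a fluorine atom and stands between C4 and C5. C5 carries one hydrogen, and O2 carries no substituent. The methyl group therefore sits on the carbon bonded to O2, and the fluorine sits on the carbon of the double bond that is bonded to C4. The reactant `C[C@H:4]1[O:2][CH:5]=[C:8]1F` is a four-membered ring built from C4, O2, C5 and C8, joined through O2-C4, O2-C5, C5-C8 and C8-C4, and its one double bond is C5-C8. The product `C/[CH:4]=[C:8](\F)[CH:5]=[O:2]` is an open chain running from the methyl carbon through C4, C8 and C5 to O2, with double bonds at C8-C4 and O2-C5, and C5 is now an aldehyde carbon. The step drawn here, read from left to right, is a four-electron ring opening of a 2H-oxete. The account of the step begins at the ring oxygen. O2-C4 breaks, and this is the one bond between two atoms that is lost. Each of the three other changes concerns a pair of atoms that stays bonded. O2-C5 rises to a double bond. C8-C4 rises to a double bond. C5-C8 drops to a single bond. The oxygen, bonded to two carbons in the reactant, ends bonded to C5 alone. C8 is bonded to C4, C5 and fluorine on both sides of the arrow. Every substituent stays on its atom: the methyl group and the hydrogen on C4, the fluorine on C8, the hydrogen on C5. C4 is a stereocentre in the reactant and a doubly bonded carbon in the product. The four atoms C4, C8, C5 and O2 thus pass from a closed ring to an unbroken chain, with O2 at one end and the methyl-bearing C4 at the other.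
Counted from the minimum at the reactant end of the path, the energies are electronic, at B3LYP-D3(BJ)/def2-SVP in the gas phase; how far a bond has come is measured by the share made of its change in Wiberg bond order from end to end of the path. The step has a barrier of 24.2 kcal/mol and a reaction energy of -34.2 kcal/mol. At the saddle point O2-C4 measures 1.97 Å (bond order 0.55). There the breaking bond has come 43% of its way; in its class, 209 steps computed alike, the median is 48% and eight of ten lie between 45% and 57%: this step lies under the lower end of that span. These steps split at their median reaction energy, -27.6 kcal/mol: the more downhill half has its saddle points at a median of 48%, the other half at 50%: 2 points apart, the more downhill half the less far along, but step by step the tie is weak (a correlation of +0.23 between reaction energy and progress; under +0.50): in this class the two halves do not part clearly; this step is of the more downhill half. Three classes computed alike, in the order of their median reaction energies, each with that median and with the median of how far the bonds have come at its saddle points: 67 steps of the kind a diimide reduction of an alkyne: -89.5 kcal/mol, 15%; this step's own class, 209 steps: -27.6 kcal/mol, 48%; 128 steps of the kind a loss of dihydrogen from a five-membered ring (a 1,4-elimination across the ring): +10.1 kcal/mol, 47%. On a next step of this step's class allow for 9 points to either side of the class's median: eight of ten or more of its steps lie within that.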